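Let us stand at the board and read what is drawn. `CC(C)(C)[C:1]#[N+:5][N-:4][CH:8]=[CH2:3]>>CC(C)(C)[C:1]1=[N:5][N:4]=[CH:8][CH2:3]1` On the left, C1 carries a tert-butyl group and is tied by a triple bond to N5, which bears the formal plus charge. Next to N5 sits N4, which bears the formal minus charge, and N4 carries a vinyl group. In that vinyl group C8 holds one hydrogen and C3, the methylene end, holds two. So C1 and C3 stand at the two ends of the chain C1, N5, N4, C8, C3, and a ring closes between them. On the right we read a five-membered ring. The tert-butyl group stays on C1, and C3 now holds a place in the ring as a methylene.

As drawn, from left to right, this step is a 1,5-electrocyclisation of an N-vinyl nitrile imine.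

One bond forms as drawn, C1-C3. We also read that C8-C3 drops to a single bond and that N4-C8 rises to a double bond. C1-N5 is drawn triple on the left and double on the right. We take C1-C3 as the bond to follow along the path.

Before any number, we fix our terms: what follows is electronic energy at B3LYP-D3(BJ)/def2-SVP in the gas phase wherever nothing else is named, with each barrier counted from the minimum at the reactant end of the path. For the bonds, the bond orders are of Wiberg's kind, in the IAO basis.

In the calculation, we now look at the gap between C1 and C3 on the climb. 25% into the stretch of the path in which the bonds change, the electronic energy at B3LYP-D3(BJ)/def2-SVP in the gas phase stands at 17.1 kcal/mol above the minimum at the reactant end of the path; C1-C3 is 2.44 Å long (bond order 0.28).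

Where does the transition state lie? The transition state comes at 30% of the stretch of the path in which the bonds change. How high does that saddle point stand? The calculation gives a barrier of 17.3 kcal/mol in electronic energy above the minimum at the reactant end of the path at B3LYP-D3(BJ)/def2-SVP in the gas phase. Beside it stands a barrier of 13.8 kcal/mol in electronic energy above the minimum at the reactant end of the path at ωB97M-V/def2-TZVP//B3LYP-D3(BJ)/def2-SVP in the gas phase.

How far has the bond change come there? Judged by how far the bond change has come at the transition state, 26% (under 40% early, over 60% late), the transition state is early; the per cent of the stretch says where it lies on the way, which is another measure. Where along the path is C1-C3 at the midpoint of its change? C1-C3 reaches half of its change at 48% of the stretch of the path in which the bonds change.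

We return to C1 and C3 once more. 95% into the stretch of the path in which the bonds change, the electronic energy at B3LYP-D3(BJ)/def2-SVP in the gas phase stands at 22.0 kcal/mol below the minimum at the reactant end of the path; C1-C3 is 1.70 Å long (bond order 0.94). At 95% of that stretch the path is not yet at its end: the energy there lies 15.3 kcal/mol above the minimum at the product end of the path. For the whole step we have a -37.3 kcal/mol reaction energy in electronic energy between the minima at the two ends of the path at B3LYP-D3(BJ)/def2-SVP in the gas phase. B3LYP-D3(BJ)/def2-SVP puts this step's reaction energy too high: on the same geometries ωB97M-V/def2-TZVP gives -48.5 kcal/mol.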